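Question: working from the two structures, which bonds change when this diazo compound meets this alkyne, and how high is the barrier of the step?

In `CC[C:8](C)=[N+:1]=[N-:9].CS[C:2]#[CH:3]>>CC[C@:8]1(C)[N:1]=[N:9][C:2](SC)=[CH:3]1`, C8 carries a methyl group and an ethyl group and is joined by a double bond to N1, which bears the formal positive charge. N1 is joined in turn to the end atom N9, which bears the formal negative charge and carries no group. On the other partner, C2 carries the methylthio group through its sulfur atom, C3 carries a hydrogen, and the two carbons share a triple bond.

Now read across to the product. C8 is bonded to C3 and N9 is bonded to C2, so the end of the chain with the two alkyl groups meets the carbon with the hydrogen, and the unsubstituted nitrogen end meets the carbon with the sulfur. C8-C3 forms and N9-C2 forms, and these two new bonds close a five-membered ring of C8, N1, N9, C2 and C3. C8-N1 drops to a single bond. C3-C2 drops to a double bond. The product shows no formal charge on N1 or N9, and these two atoms stand joined by a double bond in the ring. C8 now holds four different groups: the methyl group, the ethyl group, N1 and C3. Every atom of both partners is still present, and C3 keeps its hydrogen.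

The change runs through one saddle point, at which the reacting atoms form a ring of five atoms.

Each number in a solvent rests on single points at the gas-phase geometries, in electronic energy at B3LYP-D3(BJ)/def2-SVP, and is set against the gas phase; the barrier is counted from the complex of the two partners; up to 0.5 kcal/mol counts as about the same. The calculation gives this step a barrier of 10.1 kcal/mol in the gas phase. Acetonitrile raises the barrier by 0.2 kcal/mol in the conductor-like model and lowers it by 0.2 kcal/mol in SMD: both count as about the same as in the gas phase. Toluene raises the barrier by 0.1 kcal/mol in the conductor-like model and lowers it by 0.1 kcal/mol in SMD: both count as about the same as in the gas phase. Between the two solvents in the conductor-like model the barrier differs by 0.1 kcal/mol, which counts as about the same. Charges are IAO charges.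

The labelled atoms are C8, N1 and N9 of the diazo compound and C2 and C3 of the alkyne; C8-C3 and N9-C2 form at them, C8-N1 drops to a single bond and C3-C2 drops to a double bond. Signs aside, the labelled atoms bear about as much charge at the transition state as at the reactant end of the path. Of every 100 steps computed alike whose labelled atoms bear about as much charge, signs aside, at the transition state, acetonitrile in the conductor-like model lowers the barrier in 55, leaves it about the same in 33 and raises it in 12: this step is one of the 33 with about the same barrier; in SMD acetonitrile leaves this step's barrier about the same.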